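Notes to self on the allyl cyanate step, `c1ccc(C[C@@H:1]([CH:3]=[CH2:7])[O:9][C:8]#[N:6])cc1>>c1ccc(C/[CH:1]=[CH:3]/[CH2:7][N:6]=[C:8]=[O:9])cc1`. Start with what sits where in `[CH2:7]=[CH:3][C@H:1](Cc1ccccc1)[O:9][C:8]#[N:6]`. C1 is a stereocentre carrying a benzyl group, the vinyl group made of C3 and C7, and the oxygen O9. O9 is tied to the cyano carbon C8, and C8 ends in N6. C7 is an unsubstituted methylene end. In the product `[O:9]=[C:8]=[N:6][CH2:7]/[CH:3]=[CH:1]/Cc1ccccc1` the nitrogen is attached to C7, and the alkene lies between C1 and C3 with a trans arrangement.

Reading the change off the drawings: N6-C7 forms and O9-C1 breaks. C1-C3 rises to a double bond, while C3-C7 drops to a single bond. In the cyanate unit the triple bond becomes a double bond and the oxygen ends up doubly bonded to C8. The reacting atoms O9, C8, N6, C7, C3 and C1 form a ring of six atoms at the transition state.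

What would one say without numbers? The forecaster reasoned that a cyclic reshuffling of bonds would need no charged intermediate, so it expected an easy climb compared with other shifts of this family. It thought the benzyl group on C1 should help as the bond to oxygen stretches. For the energy balance, the forecaster argued that the cumulated double bonds of the isocyanate should be stronger than the cyanate bonding, and it expected a small extra gain from an internal alkene replacing a terminal one.

Convention for everything below: the level is ωB97M-V/def2-TZVP//B3LYP-D3(BJ)/def2-SVP in the gas phase and the energies are given in electronic energy, unless something else is named; a barrier is counted from the reactant at its lowest located minimum. For the height of the saddle point the calculation gives a barrier of 18.2 kcal/mol in electronic energy above the reactant at its lowest located minimum at ωB97M-V/def2-TZVP//B3LYP-D3(BJ)/def2-SVP in the gas phase. On that height: the blind forecast of 22.0 kcal/mol for the barrier in electronic energy above the reactant at its lowest located minimum at ωB97M-V/def2-TZVP//B3LYP-D3(BJ)/def2-SVP in the gas phase lies 3.8 kcal/mol over the calculated value. Across the whole step the balance is a reaction energy of -24.4 kcal/mol in electronic energy between the separate, relaxed molecules of the two sides at ωB97M-V/def2-TZVP//B3LYP-D3(BJ)/def2-SVP in the gas phase. The blind forecast of -27.0 kcal/mol for the reaction energy in electronic energy between the separate, relaxed molecules of the two sides at ωB97M-V/def2-TZVP//B3LYP-D3(BJ)/def2-SVP in the gas phase lies 2.6 kcal/mol under the calculated value.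

Now the starting point of the count. Counting from the end of the path gives a barrier of 18.2 kcal/mol in electronic energy above the minimum at the reactant end of the path at ωB97M-V/def2-TZVP//B3LYP-D3(BJ)/def2-SVP in the gas phase.

Then the level of theory, same geometries throughout: with the saddle point and the minima on both sides kept as optimised at B3LYP-D3(BJ)/def2-SVP, the barrier in electronic energy above the reactant at its lowest located minimum in the gas phase comes to 13.6 kcal/mol at B3LYP-D3(BJ)/def2-SVP, 16.7 kcal/mol at PBE0-D3(BJ)/def2-SVP, 14.4 kcal/mol at PBE0-D3(BJ)/def2-TZVP, 17.3 kcal/mol at ωB97X-D/6-311+G(d,p) and 18.2 kcal/mol at ωB97M-V/def2-TZVP. As shifts against the level of the geometry, set against B3LYP-D3(BJ)/def2-SVP, PBE0-D3(BJ)/def2-SVP//B3LYP-D3(BJ)/def2-SVP raises the barrier, counted from the reactant at its lowest located minimum, by 3.1 kcal/mol, both in electronic energy in the gas phase. With the other basis, set against B3LYP-D3(BJ)/def2-SVP, PBE0-D3(BJ)/def2-TZVP//B3LYP-D3(BJ)/def2-SVP moves the barrier, counted from the reactant at its lowest located minimum, by 0.8 kcal/mol, which counts as about the same, both in electronic energy in the gas phase. Finally, set against B3LYP-D3(BJ)/def2-SVP, ωB97X-D/6-311+G(d,p)//B3LYP-D3(BJ)/def2-SVP raises the barrier, counted from the reactant at its lowest located minimum, by 3.7 kcal/mol, both in electronic energy in the gas phase.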